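Here is what we have on the board: `c1(/[CH:6]=[CH:9]/C(c2ccc(O)cc2)=O)cccs1.[CH:2]1=[CH:5]C[CH:4]=[CH:8]1>>c1(ccc(C(=O)[C@H:9]2[C@@H:4]3[CH:8]=[CH:2][C@H:5]([C@@H:6]2c2cccs2)C3)cc1)O`. On the left stands the substrate, with its alkene C9-C6. C9 carries the ketone carbon of an aroyl group with a para-hydroxyl, and C6 carries a thiophene ring. The cyclopentadiene beside it has the double bonds C5-C2 and C8-C4. On the right, C6-C5 and C9-C4 are new bonds, so two bonds form. C9-C6 turns into a single bond, as do C5-C2 and C8-C4, while C2-C8 turns into a double bond.

The reaction is a Diels-Alder reaction.

Before we look at any number, let us hear somebody who reasons from the drawing. The forecaster was shown the structures, the changing bonds, the method and what was asked, but no number. The forecaster expected the ketone group to polarise the alkene, with C6 as the electrophilic end. Bond formation should then run ahead at C6-C5. The forecaster thought the thiophene ring on C6 would temper this as a donor. The para-hydroxyl group should also make the ketone a weaker acceptor. The forecaster expected a moderate difference between the two forming bonds at the saddle point.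

For the barrier, the forecaster judged cyclopentadiene a very reactive diene. The forecaster reasoned that the substrate's extended conjugation would be partly lost at the saddle point and that this would raise the barrier. The substituent on C6 should raise it further. Dispersion contact between the diene and the aromatic rings should offset part of that increase in the gas phase. The forecaster concluded that the barrier would sit somewhat above that of a simple acceptor alkene.

Now we turn to the calculation. Behind energies and coordinates stands a neural network potential, OrbMol v2. The potential imitates ωB97M-V/def2-TZVPD. Geometries and energies both carry a correction from a small network taught on similar steps at the potential's target DFT level. Energies are gas-phase electronic energy, counted from the isolated molecules.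

We write the overall balance of the step as a reaction energy that comes to -26.8 kcal/mol, between the separate, relaxed molecules of both sides. The height of the climb comes out as a 12.4 kcal/mol barrier. The blind forecast of 14.0 kcal/mol for the barrier turned out 1.6 kcal/mol too high. The barrier belongs to a single starting conformer.

Next we ask how far each bond has changed, and what the two molecules exchange. Bond orders (Wiberg) and charges were taken from GFN2-xTB. The two forming bonds show a bond order of 0.33 for C6-C5 in the transition state and a bond order of 0.29 for C9-C4. In the substrate's alkene we read a bond order of 1.40 for C9-C6. Around the diene we write down a bond order of 1.44 for C5-C2, a bond order of 1.40 for C2-C8 and a bond order of 1.47 for C8-C4. Between the molecules, the substrate has taken up electron density at the saddle point, and the cyclopentadiene has given up electron density at the transition state.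

That leaves the distances. As a yardstick we note a C6-C5 length of 1.57 Å at the path's end and a C9-C4 distance of 1.57 Å at the path's end. Against these we set a C6-C5 distance of 2.15 Å in the transition state. The forecast of 2.15 Å for C6-C5 came out right to the printed digit. For the second forming bond, C9-C4 at the transition state, 2.25 Å, is longer than C6-C5, 2.15 Å. The blind guess of 2.33 Å for C9-C4 at the saddle turned out 0.08 Å too long. The carbonyl group on the alkene lies away from the diene (exo), and the other approach is not told here.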